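`CC(C)/[N:9]=[CH:5]/[O:8][C:4](C)=O>>CC(C)[N:9]([C:4](C)=O)[CH:5]=[O:8]`

`C[C:4](=O)[O:8]/[CH:5]=[N:9]/c1ccoc1>>C[C:4](=O)[N:9](c1ccoc1)[CH:5]=[O:8]`

One class holds both reactions shown: taken from left to right as drawn, either one is a Mumm rearrangement.

The single change between the two structures is the group on N9: an isopropyl group in the isopropyl member, a 3-furyl group in the 3-furyl member. On the left-hand side of each reaction, O8 carries an acetyl group through C4 and is bonded to C5, which bears one hydrogen and a double bond to N9. On the right-hand side stands an imide, in which N9 carries the acetyl group through C4 and a formyl group, C5 with its double bond to O8. The N9-C4 bond forms and the O8-C4 bond breaks. C5-O8 rises to a double bond, and C5-N9 drops to a single bond. The changed group stands directly on N9 on both sides, an atom whose bonds change. Its attachment atom is the central carbon of the isopropyl group, with two methyl groups and one hydrogen, and in the 3-furyl member a ring carbon of a five-membered ring of four carbons and one oxygen, the ring oxygen lying three bonds from N9. C5 stands two bonds from that attachment atom on both sides; C4 stands four bonds from it on the left-hand side and two on the right-hand side.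

Reactants and products keep the structures optimised at B3LYP-D3(BJ)/def2-SVP, at whichever level their energy is computed; the four reaction energies are electronic energies, computed for the gas phase; which member has the lower, that is the more negative, reaction energy is said only for differences above 1.0 kcal/mol; for both members the reaction energy is taken between the reactant and the product, each at its lowest located minimum, right-hand side less left-hand side. At B3LYP/def2-SVP the isopropyl member shows a reaction energy of -13.3 kcal/mol, the 3-furyl member one of -14.9 kcal/mol; the 3-furyl member's reaction energy is the lower of the two, by 1.6 kcal/mol. The reaction energies at B3LYP-D3(BJ)/def2-SVP are -16.6 kcal/mol (the isopropyl member) and -16.8 kcal/mol (the 3-furyl member); the two differ by 0.2 kcal/mol: too close to call. The 3-furyl member's reaction energy less the isopropyl member's equals the energy of an exchange on paper, in which the 3-furyl member's reaction runs forwards and the isopropyl member's backwards. The shifts from B3LYP/def2-SVP to B3LYP-D3(BJ)/def2-SVP are -3.3 kcal/mol (the isopropyl member) and -1.9 kcal/mol (the 3-furyl member); the difference reads -1.6 kcal/mol at B3LYP/def2-SVP and -0.2 kcal/mol at B3LYP-D3(BJ)/def2-SVP and so changes by 1.4 kcal/mol. From 109 reactions of this class 136 pairs were formed and counted: a pair's difference changes by a median of 0.8 kcal/mol, against 2.5 kcal/mol for a reaction energy alone, both as sizes; in eight pairs out of ten the change is 1.3 kcal/mol or less; of 104 pairs with a lower member at B3LYP/def2-SVP, that member is still the lower at B3LYP-D3(BJ)/def2-SVP in 93, the other one in none, and the call is too close in 11; this pair is part of that count. For a pair of the class that was not counted, the difference at B3LYP-D3(BJ)/def2-SVP can be put equal to the one at B3LYP/def2-SVP, a rule that is off by 1.3 kcal/mol or less eight times out of ten; in 93 of the 104 ranked pairs the lower member stays the same; single reaction energies are shifted at least twice as much, 2.5 kcal/mol against 0.8 kcal/mol in the median; the accuracy of either level is not what these counts test. In this pair the difference changes by 1.4 kcal/mol, outside the rule's 1.3 kcal/mol; the ranking that can be given at B3LYP/def2-SVP, with the 3-furyl member lower, is too close to call at B3LYP-D3(BJ)/def2-SVP.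

How often such an estimate holds was counted on some computed cases of the class; for further cases it may hold less often.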